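Look first at what sits on the reacting atoms. The azide `CC(C)(C)[N:4]=[N+:9]=[N-:5]` carries a tert-butyl group on N4, with N9 in the middle and N5 at the free end. The alkene `NC(=O)[CH:6]=[CH2:1]` has the primary amide group on C6, and C1 is a plain methylene end. What has to happen? N4-C6 forms and N5-C1 forms, and C6-C1 and N4-N9 each drop to a single bond. The result is `CC(C)(C)[N:4]1[N:9]=[N:5][CH2:1][C@@H:6]1C(N)=O`, a ring of five atoms as drawn, with the tert-butyl group and the amide group on neighbouring ring atoms.

How high would you put the climb with only the drawings in hand? The forecaster reasoned that an azide adds slowly to a simple alkene because it must bend and give up the delocalization of its linear form. It thought that the amide group would help the alkene only a little. It also expected the tert-butyl group on N4 to add something to the climb where N4 meets C6. For the reaction energy, the forecaster argued that two pi bonds would be traded for two sigma bonds in an easy five-membered ring. It reasoned that the azide's lost delocalization should take some of that back.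

Now you need a convention before any energy: the level is ωB97M-V/def2-TZVP//B3LYP-D3(BJ)/def2-SVP in the gas phase and the energies are given in electronic energy, unless something else is named; a barrier is counted from the separated molecules. For this saddle point, whose reacting atoms form a ring of five atoms and whose amide carbonyl group is s-trans to the reacting C6-C1 double bond, the calculation finds a barrier of 17.6 kcal/mol in electronic energy above the separated molecules at ωB97M-V/def2-TZVP//B3LYP-D3(BJ)/def2-SVP in the gas phase. On the height of the climb, the blind forecast of 24.0 kcal/mol for the barrier in electronic energy above the separated molecules at ωB97M-V/def2-TZVP//B3LYP-D3(BJ)/def2-SVP in the gas phase came out 6.4 kcal/mol too high. The other side of the step lies at a reaction energy of -31.0 kcal/mol in electronic energy between the separate, relaxed molecules of the two sides at ωB97M-V/def2-TZVP//B3LYP-D3(BJ)/def2-SVP in the gas phase. The blind forecast of -26.0 kcal/mol for the reaction energy in electronic energy between the separate, relaxed molecules of the two sides at ωB97M-V/def2-TZVP//B3LYP-D3(BJ)/def2-SVP in the gas phase came out 5.0 kcal/mol too high.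

Is that one number the barrier? Keep the geometries and change the level: the barrier in electronic energy above the separated molecules in the gas phase, always with the saddle point and the minima on both sides as optimised at B3LYP-D3(BJ)/def2-SVP, comes to 11.6 kcal/mol at B3LYP-D3(BJ)/def2-SVP, 18.5 kcal/mol at B3LYP/6-31G(d), 19.7 kcal/mol at M06-2X/def2-TZVP and 17.6 kcal/mol at ωB97M-V/def2-TZVP. Taken as shifts, set against B3LYP-D3(BJ)/def2-SVP, B3LYP/6-31G(d)//B3LYP-D3(BJ)/def2-SVP raises the barrier, counted from the separated molecules, by 7.0 kcal/mol, both in electronic energy in the gas phase. Likewise, set against B3LYP-D3(BJ)/def2-SVP, M06-2X/def2-TZVP//B3LYP-D3(BJ)/def2-SVP raises the barrier, counted from the separated molecules, by 8.1 kcal/mol, both in electronic energy in the gas phase.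

What does a surrounding medium do to the same saddle point? For toluene, going from the gas phase to a conductor-like polarizable continuum model of toluene at B3LYP-D3(BJ)/def2-SVP, in electronic energy, raises the barrier, counted from the separated molecules, by 1.3 kcal/mol, and with the other model going from the gas phase to the SMD (solvation model based on density) continuum model of toluene at B3LYP-D3(BJ)/def2-SVP, in electronic energy, moves the barrier, counted from the separated molecules, by 0.1 kcal/mol, which counts as about the same. Turning to acetonitrile, going from the gas phase to a conductor-like polarizable continuum model of acetonitrile at B3LYP-D3(BJ)/def2-SVP, in electronic energy, raises the barrier, counted from the separated molecules, by 2.4 kcal/mol. In the second model of that solvent, going from the gas phase to the SMD (solvation model based on density) continuum model of acetonitrile at B3LYP-D3(BJ)/def2-SVP, in electronic energy, raises the barrier, counted from the separated molecules, by 1.1 kcal/mol.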